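In `CNC(=O)[CH:9]=[CH2:3]` the double bond joins C9 to C3. C9 carries one hydrogen and the carbonyl carbon of an amide whose nitrogen bears a methyl group and a hydrogen; C3 is a bare methylene end with two hydrogens. In `[N-:8]=[N+:7]=[O:6]` three atoms stand in a chain: N8 at one end with a formal negative charge, N7 in the middle with a formal positive charge, and O6 at the other end, double-bonded to N7. N8 and O6 carry no substituent.

Which ends can join? Each end of the chain can reach each end of the double bond, and the two pairings give two paths from the same starting molecules. One pairing is `[N-:8]=[N+:7]=[O:6].CNC(=O)[CH:9]=[CH2:3]>>CNC(=O)[C@@H:9]1[N:8]=[N:7][O:6][CH2:3]1`: O6-C3 forms and N8-C9 forms, and the substituted carbon ends up at nitrogen. The other pairing is `[N-:8]=[N+:7]=[O:6].CNC(=O)[CH:9]=[CH2:3]>>CNC(=O)[C@@H:9]1[O:6][N:7]=[N:8][CH2:3]1`: O6-C9 forms and N8-C3 forms, and the substituted carbon ends up at oxygen.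

What do the two products have in common? Both are rings of five atoms, `CNC(=O)[C@H:9]1[CH2:3][O:6][N:7]=[N:8]1` and `CNC(=O)[C@H:9]1[CH2:3][N:8]=[N:7][O:6]1`. In each of them C3-C9 drops to a single bond and O6-N7 drops to a single bond. The amide stays on C9 and C3 stays a methylene. The rings differ in the atom that sits on C9: N8 in one, O6 in the other.

What would one guess from the structures alone? The forecaster reasoned that neither molecule was a good donor. It reasoned that the outcome would then hang on where the frontier orbitals had their largest lobes. The forecaster thought that N8 would have the largest lobe on the chain. The forecaster thought that C3 would have the largest lobe on the alkene. The forecaster reasoned that the best orbital match would join N8 to C3 and that O6 would be left to close onto C9. The forecaster argued that the other pairing would mismatch those lobes. The forecaster expected that the path with the substituted carbon at oxygen would have the lower barrier.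

Here the level is ωB97M-V/def2-TZVP//B3LYP-D3(BJ)/def2-SVP in the gas phase, energies are told in electronic energy and a barrier is measured from the separated molecules, save where something else is named. The blind forecast that the substituted carbon at oxygen path would have the lower barrier does not hold: the barrier in electronic energy above the separated molecules at ωB97M-V/def2-TZVP//B3LYP-D3(BJ)/def2-SVP in the gas phase on the substituted carbon at nitrogen path, 27.2 kcal/mol, and that on the substituted carbon at oxygen path, 27.8 kcal/mol, are about the same.

How wide is the gap between the two paths? The barrier in electronic energy above the separated molecules at ωB97M-V/def2-TZVP//B3LYP-D3(BJ)/def2-SVP in the gas phase of the substituted carbon at oxygen path and that of the substituted carbon at nitrogen path lie 0.6 kcal/mol apart, which counts as about the same. The substituted carbon at nitrogen path and the substituted carbon at oxygen path lie too close to name a winner.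

What do the two saddle points share? At each of them the reacting atoms form a ring of five atoms, and each is s-cis: the carbonyl group on C9 has its oxygen on the same side of its bond to C9 as the double bond between C3 and C9. The bond orders are of Wiberg's kind, in the IAO basis and the charges are IAO charges, at B3LYP-D3(BJ)/def2-SVP. The transition state is central in both paths.

How far have the new bonds come on each path? The pairing that puts C9 on nitrogen comes up for inspection here: O6-C3 has made 41% of its change in bond order at the transition state of the substituted carbon at nitrogen path, and N8-C9 has made 42% of its change in bond order. The rival pairing has its own pair of figures: O6-C9 has made 33% of its change in bond order at the transition state of the substituted carbon at oxygen path, and N8-C3 has made 49% of its change in bond order. Within that pairing the two bonds can be set against each other: N8-C3 is further along than O6-C9 at the transition state of the substituted carbon at oxygen path.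

Where does the charge sit at the ends of the chain? At the oxygen end, the charge on O6 at the transition state of the substituted carbon at nitrogen path, -0.26 e, is more positive than that at the transition state of the substituted carbon at oxygen path, -0.29 e. At the nitrogen end, the charge on N8 at the transition state of the substituted carbon at nitrogen path, -0.16 e, and that at the transition state of the substituted carbon at oxygen path, -0.15 e, are about the same.

And on the two alkene carbons? One saddle point shows a charge of -0.18 e on C3 at the transition state of the substituted carbon at nitrogen path and a charge of -0.19 e on C9. The rival saddle point shows a charge of -0.13 e on C9 at the transition state of the substituted carbon at oxygen path and a charge of -0.24 e on C3.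

What of the two ring products? The reaction energy in electronic energy between the separate, relaxed molecules of the two sides at ωB97M-V/def2-TZVP//B3LYP-D3(BJ)/def2-SVP in the gas phase on the substituted carbon at oxygen path, -14.0 kcal/mol, is lower than that on the substituted carbon at nitrogen path, -12.0 kcal/mol.

What do the barriers look like with the method that supplied the geometries? The barrier in electronic energy above the separated molecules at B3LYP-D3(BJ)/def2-SVP in the gas phase on the substituted carbon at nitrogen path, 22.3 kcal/mol, and that on the substituted carbon at oxygen path, 22.3 kcal/mol, are about the same.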